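Study note for later, one step only: `C(c1nn(c(=O)c2c(s[c:1]([Cl:7])c12)N)-c1ccc(Cl)cc1)(OCC)=O.C[S-:5]>>c1(Cl)ccc(-n2nc(c3[c:1]([S:5]C)sc(c3c2=O)N)C(OCC)=O)cc1.[Cl-:7]`.

Look at the neighbours of the reacting atoms. C1 is bonded to the ring sulfur and to a ring-fusion carbon, and it carries Cl7. That fusion carbon is bonded to the ring carbon bearing the ester group. The amino group sits on the carbon at the far side of the ring sulfur. S5 carries a methyl group and the formal negative charge. The change drawn is an attack by an anion at an aromatic carbon that carries a halogen. Two bonds change: C1-S5 forms and C1-Cl7 breaks.

What would one predict from the drawing alone? The forecaster thought C1 would be fairly electrophilic, in the mistaken belief that addition there would push negative charge through the fusion carbon and on into the ester group; in fact that charge can spread to the nearer ring nitrogen, but not into the cross-conjugated ester. The forecaster judged that the amino group would partly offset this supposed activation. It reasoned that the two partners would give up part of their binding at the transition state, and that this loss would temper the activation too. The forecaster reasoned that chloride would leave easily. It expected the formation of C1-S5 to mark the highest point, with that bond long and C1-Cl7 only somewhat stretched.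

Now the geometries. The substrate has C1-Cl7 of length 1.71 Å at the reactant end. The saddle point has C1-S5 at 2.51 Å and C1-Cl7 at 1.75 Å in the transition state. On the product side, the computation gives a C1-S5 distance of 1.75 Å at the product end.

The blind forecast of 2.30 Å for C1-S5 in the transition structure came out 0.21 Å too short. The guess of 1.90 Å for C1-Cl7 ended up 0.15 Å too long.

How far have the bonds changed at the saddle point? GFN2-xTB gave charges and Wiberg bond orders. The computed structure shows a C1-S5 bond order of 0.33 at the transition state and a C1-Cl7 bond order of 0.96.

Which partner gives electrons? The methanethiolate has given up charge at the saddle point, and the substrate has taken up charge at the transition state.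

Next question: how high is the barrier? Gas-phase electronic energy is meant, counted from the partners' complex, unless said otherwise. Energies and structures come from OrbMol v2, a neural network potential. For this step the computed climb comes out as a barrier of 4.0 kcal/mol. The blind guess of 13.0 kcal/mol for the barrier ended up 9.0 kcal/mol too high. One starting conformer lies behind the barrier.

Where does the step finish? The products lie at a -31.8 kcal/mol reaction energy from start to end of the path, where the products lie together as one complex. The potential aims to copy ωB97M-V with def2-TZVPD. The energy of the saddle point was lowered by three tenths of a kcal/mol, a shift fitted to DFT on like steps.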